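`C#[C:5]/[N+:3]([C-:8]=C)=[C:1](/C)O>>C#[C:5][C:8](=C)/[N:3]=[C:1](\C)O`

Read off these structures, the bonds that change are few. The starting molecule is drawn with a positive nitrogen carrying three carbon groups: an ethynyl group, a vinyl carbon written as a carbanion, and a carbon that bears a methyl and a hydroxyl group. In the product the ethynyl group sits on the vinyl carbon and the nitrogen is neutral. C8-C5 forms and N3-C5 breaks.

The IAO charges on the labelled atoms, at B3LYP-D3(BJ)/def2-SVP, in e, each at the reactant end of the path, at the transition state and at the product end: C8 -0.33, -0.11, 0.11; C5 0.05, 0.05, -0.02; N3 -0.02, -0.03, -0.29; C1 0.39, 0.34, 0.37.

C8 is the carbon drawn with the negative charge, bonded to N3 and doubly bonded to a terminal methylene group, and the largest shift toward positive charge among the labelled atoms on the way to the transition state is C8's: 0.22 e.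

Summed without regard to sign, the charge on the labelled atoms is smaller at the transition state than at either end of the path.

Again reactant end, transition state, product end of the path: the Wiberg orders (IAO basis, at B3LYP-D3(BJ)/def2-SVP) of the bonds that change: C8-C5 0.04, 0.48, 1.08; N3-C5 1.09, 0.98, 0.01; C1-N3 1.42, 1.46, 1.77.

C5 is the inner carbon of the ethynyl group, the one that leaves N3 and ends up on C8. In the calculation, among the bonds that form or break the one furthest along at the transition state is C8-C5, which forms, at 42% of its change in bond order; the one least far along is N3-C5, which breaks, at 10%.

The synchronicity at the transition state is 0.38: it is counted only over the bonds that form or break (C8-C5 and N3-C5), not over those that only change their order, and 1 would mean that all of them have gone through the same share of their change in bond order.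

C8-C5 makes up 99% of the stretching of the two forming and breaking bonds in the transition state's imaginary mode (499i cm-1): the largest share.

For this move of the ethynyl group from nitrogen to the neighbouring vinyl carbon the calculation gives a barrier in electronic energy above the minimum at the reactant end of the path at ωB97M-V/def2-TZVP//B3LYP-D3(BJ)/def2-SVP in the gas phase that comes to 29.8 kcal/mol.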